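How high is the price of lifting the bridging carbonyl out of this bicyclic ketone?

Here is the reaction as drawn, with its atoms labelled: `CC(=O)O[C:1]1=[C:3](C(F)(F)F)[C@@H:7]2CC[C@H:6]1[C:8]2=[O:9]>>CC(=O)O[C:1]1=[CH:6]CC[CH:7]=[C:3]1C(F)(F)F.[C-:8]#[O+:9]`. As drawn, from left to right, this step is a cheletropic loss of carbon monoxide from a cyclic ketone to a diene.

Start with the left-hand side, and trace the skeleton with your finger. The six-membered ring runs through C1, C3, C7, two methylene carbons and C6. C8 spans C7 and C6 as a one-carbon bridge, and O9 is its ketone oxygen. C1 carries the acetoxy group, C3 carries the trifluoromethyl group, and these two carbons share the ring's double bond.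

Which bonds have to go? C7-C8 and C6-C8 break, and C8 leaves with O9 as carbon monoxide, with C8-O9 rising to a triple bond. What happens to the ring you are left with? C7-C3 rises to a double bond, C1-C6 rises to a double bond, and C3-C1 drops to a single bond. The acetoxy and trifluoromethyl groups end up on the two inner carbons of the diene.

Does the path stop at an intermediate on the way? The path runs in one stage.

So what happens to the two bonds to the bridge? The optimised bicycle has C7-C8 at 1.55 Å at the reactant end of the path and C6-C8 at 1.55 Å. Next comes 2.06 Å for C7-C8 and 2.15 Å for C6-C8 at the transition state.

How far has each bond come? For this question, by bond order is meant the Wiberg bond order in the IAO basis, by charge the IAO charge, at B3LYP-D3(BJ)/def2-SVP. C7-C8 has made 54% of its change in bond order at the transition state, and C6-C8 has made 60% of its change in bond order.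

And the ring you traced? The computed saddle structure has C7-C3 with a bond order of 1.34, C1-C6 with a bond order of 1.37 and C3-C1 with a bond order of 1.33. In the departing unit you find C8-O9 with a bond order of 2.26.

Where does this structure lie between reactant and product? This is a central transition state.

Now back to the price. Unless the sentence names something else, read every energy as electronic energy at ωB97M-V/def2-TZVP on geometries from B3LYP-D3(BJ)/def2-SVP in the gas phase and every barrier as measured from the minimum at the reactant end of the path. The calculation gives a 37.2 kcal/mol barrier above the minimum at the reactant end of the path, in electronic energy at ωB97M-V/def2-TZVP//B3LYP-D3(BJ)/def2-SVP in the gas phase.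

And where does the step end? The diene and carbon monoxide stand at a reaction energy that comes to 5.0 kcal/mol between the minima at the two ends of the path, in electronic energy at ωB97M-V/def2-TZVP//B3LYP-D3(BJ)/def2-SVP in the gas phase.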